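The bonds that have to be made in `[CH:1]#[N+:8][CH2-:6].C[N:4]=[CH2:9]>>C[N:4]1[CH2:6][N:8]=[CH:1][CH2:9]1` are C1-C9 and C6-N4. The step drawn here, read from left to right, is a 1,3-dipolar cycloaddition of a nitrile ylide to an imine. The ylide is a chain of three heavy atoms: C1 carries one hydrogen and a triple bond to N8, N8 carries the formal positive charge, and C6 is a methylene carbon with the formal negative charge. The imine has a methyl group on N4 and a double bond from N4 to the methylene carbon C9. On the product side stands one neutral molecule with a five-membered ring. No link between atoms is gone in the drawing: C9-N4 drops to a single bond, and the triple bond of the ylide is drawn as a double bond in the ring. C1 carries one hydrogen and is bonded to C9, and C6 stands between the nitrogen atoms N4 and N8. N4 has three single bonds, to its methyl group, C6 and C9. The geometries come from B3LYP-D3(BJ)/def2-SVP and stay the same at both levels; all energies are electronic energies in the gas phase; a reaction energy is the difference between the separate, relaxed molecules of the two sides. From M06-2X/def2-TZVP to ωB97M-V/def2-TZVP this step's reaction energy goes from -65.4 kcal/mol to -67.6 kcal/mol: the reaction energy shifts by -2.2 kcal/mol. Over 45 counted steps of this class, the shift has its median at -2.6 kcal/mol; -3.1 kcal/mol to -2.2 kcal/mol holds eight of ten; among those counted, this step lies at the upper end of that span. With a further step of this class in hand, the estimate of the reaction energy at ωB97M-V/def2-TZVP is the value at M06-2X/def2-TZVP less 2.6 kcal/mol, give or take 0.5 kcal/mol, as far as that span reaches from the median; the margin is on the shift between the two levels alone, not on how accurate either level is. For this step the rule yields -65.4 kcal/mol less 2.6 kcal/mol, that is -68.0 kcal/mol; the calculation at ωB97M-V/def2-TZVP has -67.6 kcal/mol, 0.4 kcal/mol away, inside the margin.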